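`C=[C:7]([O:5]O)[C:1](=C)[C:6](C)=O`

Start with the groups as drawn: C7 carries a hydroperoxy group through O5 and a methylene end, and its neighbour C1 carries a second methylene end and an acetyl group, whose carbonyl carbon is C6. The whole step: `C=[C:7]([O:5]O)[C:1](=C)[C:6](C)=O>>C[C:6](=O)[O:5]O.C=[C:7]=[C:1]=C`. A carbon-oxygen bond forms, a carbon-carbon bond breaks, a carbon-oxygen bond breaks and a carbon-carbon single bond becomes a double bond: this step and the other members of its class, steps that start from one molecule, taken from two public data sets and computed anew, share this pattern of bonds. The class takes in which changing bonds share an atom and leaves out all else in a structure; in size the members go up to 10 non-hydrogen atoms.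

The reactant `C=[C:7]([O:5]O)[C:1](=C)[C:6](C)=O` is a diene with those two groups on its inner carbons, C7 and C1, which are joined by a single bond between the two double bonds. C6 holds a methyl group and the carbonyl oxygen, and its link to the diene chain is the bond to C1. One molecule splits into two here. C7-O5 breaks, so the hydroperoxy group leaves the diene chain, and C6-C1 breaks, so the acetyl group leaves it too. C6-O5 forms, joining those two groups to each other. At the saddle point the reacting atoms C1, C7, O5 and C6 form a ring of four atoms. New in peroxyacetic acid `C[C:6](=O)[O:5]O` is the C6-O5 bond: C6 now bears O5 in place of C1. In butatriene `C=[C:7]=[C:1]=C`, C7-C1 rises to a double bond, and C7 and C1 each bear two carbon neighbours and two double bonds.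

Both barriers are electronic energies in the gas phase, counted from the minimum at the reactant end of the path, on geometries from B3LYP-D3(BJ)/def2-SVP. This step's barrier reads 76.0 kcal/mol at B3LYP/def2-SVP and 76.1 kcal/mol at B3LYP-D3(BJ)/def2-SVP, a move by +0.1 kcal/mol. Over 343 steps of the class, computed alike, that change has a median of -0.1 kcal/mol; its middle eight tenths run from -0.8 kcal/mol to +0.4 kcal/mol: this step lies inside that span. The class's median move is small, -0.1 kcal/mol, so it is the allowance that counts; the barrier at B3LYP-D3(BJ)/def2-SVP of a next step computed alike is estimated by its barrier at B3LYP/def2-SVP with the class's median added, give or take 0.7 kcal/mol: eight of ten or more of the counted steps lay inside. Taken as it is, this step's barrier at B3LYP/def2-SVP misses the one at B3LYP-D3(BJ)/def2-SVP by 0.1 kcal/mol; with the median added the sum reads 75.9 kcal/mol and misses by 0.2 kcal/mol: within the allowance; here the barrier at B3LYP/def2-SVP taken as it is lies nearer than the sum. This step is itself among the 343 steps counted.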